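For this step, how far apart do two kinds of calculation put the barrier, and what do I allow for on a next step like it?

Let us read the groups off the drawing of the step first, `C=[C:3]1C[C:8](O)=[C:6](C)[N:5]1C>>C=[C:3]1C[C:8]1(O)/[C:6](C)=[N:5]/C`: a hydroxyl group sits on C8, a methyl group on C6, a second methyl group on N5, and an exocyclic methylene group on C3. By its class are meant the steps of two public data sets, computed anew, that share its pattern of bonds formed, broken and changed in order between the same elements.

Now take the reactant slowly. It is a five-membered ring of one nitrogen and four carbons. Going round from N5, you meet C6, then C8, then a ring methylene group that carries no label, then C3, which closes back onto N5. The ring's one double bond joins C8 and C6, and the molecule's other double bond lies outside the ring, at C3.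

One bond forms in this step and one breaks. C8-C3 is the new bond, and it joins the two carbons on either side of the ring methylene group. N5-C3 breaks, and that opens the five-membered ring at the nitrogen. Between the same atoms, C8-C6 drops to a single bond and N5-C6 rises to a double bond. At the saddle point the reacting atoms C3, C8, C6 and N5 form a ring of four atoms.

What is new in the product is a three-membered carbon ring made of C3, C8 and the ring methylene group. On that ring, C8 now bears the hydroxyl group and an open side chain through C6, and in that chain C6 is double-bonded to N5.

On geometries from B3LYP-D3(BJ)/def2-SVP throughout: electronic energies in the gas phase, with barriers from the minimum at the reactant end of the path. Between M06-2X/def2-TZVP and ωB97M-V/def2-TZVP this step's barrier moves by -0.8 kcal/mol: from 85.5 kcal/mol to 84.7 kcal/mol. For that change the class's median is -1.6 kcal/mol over 196 steps computed alike; eight of ten lie between -2.2 kcal/mol and 0.0 kcal/mol; this step lies inside that span. In eight of ten or more of these steps the class's median, added to the barrier at M06-2X/def2-TZVP, gave the barrier at ωB97M-V/def2-TZVP to within 1.6 kcal/mol: on a next step of the class computed alike allow for that much. For this step too the sum came within the allowance: 83.9 kcal/mol, 0.8 kcal/mol from its barrier at ωB97M-V/def2-TZVP; without the median added the miss is 0.8 kcal/mol; this step is itself among the 196 steps counted.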